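`CCOC(=O)c1ccc(-[c:4]2[n:9][s:5][c:7](=O)[o:1]2)cc1>>CCOC(=O)c1ccc([C:4]#[N+:9][S-:5])cc1.O=[C:7]=[O:1]`

`CC(C)(C)c1ccc(-[c:4]2[n:9][s:5][c:7](=O)[o:1]2)cc1>>CC(C)(C)c1ccc([C:4]#[N+:9][S-:5])cc1.O=[C:7]=[O:1]`

Read from left to right, both reactions drawn here are of one class: each is a loss of carbon dioxide from a 1,3,4-oxathiazol-2-one to a nitrile sulfide.

The single change between the two structures is the group on the benzene ring: the ethoxycarbonyl member carries an ethoxycarbonyl group there, the tert-butyl member a tert-butyl group. Each reactant is a benzene ring with two substituents in para relation. One is that group; the other is a five-membered heterocycle, joined to the benzene ring through its carbon C4. Around the heterocycle the atoms run C4, N9, S5, C7, O1 and back to C4, and C7 also bears a carbonyl oxygen outside the ring. The bonds that break lie in this heterocycle, and the same ones break in both members. Two bonds break, C4-O1 and S5-C7, which opens the ring at two places and releases the fragment made of C7, O1 and the carbonyl oxygen. In that fragment C7-O1 rises to a double bond. In the other fragment C4-N9 is drawn as a triple bond. The changed group stands on neither a reacting atom nor a neighbour of one: it is bonded to the benzene carbon para to the carbon that bears C4. The products of each reaction are carbon dioxide and a nitrile sulfide, in which the benzene ring, still carrying its para group, bears the chain C4, N9, S5, with a formal positive charge on N9 and a formal negative charge on S5.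

Either member's barrier starts from the reactant at its lowest located minimum; a gap is called only where it is larger than 1.0 kcal/mol; the barriers are given at B3LYP-D3(BJ)/def2-SVP, in the gas phase, all of them; both kinds of energy are computed on one set of geometries, optimised at B3LYP-D3(BJ)/def2-SVP, with the harmonic frequencies from there; for the free energies every molecule counts as an ideal gas at 1 atm and 298.15 K.

For the ethoxycarbonyl member the barrier in electronic energy is 34.2 kcal/mol, for the tert-butyl member it is 33.5 kcal/mol; with 0.7 kcal/mol between the two, the barriers are too close to call.

The ethoxycarbonyl member comes to a barrier of 30.9 kcal/mol in free energy, the tert-butyl member to one of 29.8 kcal/mol; the gap is 1.1 kcal/mol, and the lower barrier is the tert-butyl member's.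

The change from electronic energy to free energy moves the ethoxycarbonyl member's barrier by -3.3 kcal/mol and the tert-butyl member's by -3.7 kcal/mol; the gap between the two, counted as the tert-butyl member's barrier less the ethoxycarbonyl member's, changes from -0.7 kcal/mol to -1.1 kcal/mol, by 0.4 kcal/mol.

Among 189 counted pairs that 157 reactions of the class form, the same change of the kind of energy moves a barrier by 3.3 kcal/mol in the median and a pair's gap by 0.2 kcal/mol, sizes without sign; eight of ten gaps move by 0.5 kcal/mol or less; where the gap is called in electronic energy, in 73 pairs, the order holds in free energy in 64, turns in none and is too close to call in 9; this pair is among those counted.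

Should a further pair of this class come up, the gap in free energy is usually found within 0.5 kcal/mol of the gap in electronic energy; a barrier by itself moves by 3.3 kcal/mol in the median, at least twice as far as a gap (0.2 kcal/mol); these numbers are on the change of the kind of energy alone, not on how true the harmonic treatment is.

Here the gap moves by 0.4 kcal/mol, which is within the allowance of 0.5 kcal/mol; and an order that cannot be called in electronic energy is called in free energy: the lower barrier is the tert-butyl member's.

How often such an estimate holds was counted on some computed cases of the class; for further cases it may hold less often.

With the geometries unchanged, a better level, ωB97M-V/def2-TZVP, gives electronic barriers of 42.2 kcal/mol for the ethoxycarbonyl member and 41.0 kcal/mol for the tert-butyl member.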